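`Clc1ccc(/[CH:7]=[CH:4]\[CH2:1][O:5][C:6]#[N:8])cc1>>Clc1ccc([C@H:7]([N:8]=[C:6]=[O:5])[CH:4]=[CH2:1])cc1`

`C1CCC(/[CH:7]=[CH:4]\[CH2:1][O:5][C:6]#[N:8])C1>>C1CCC([C@@H:7]([N:8]=[C:6]=[O:5])[CH:4]=[CH2:1])C1`

Taken from left to right as drawn, each of the two reactions is a [3,3]-sigmatropic rearrangement of an allylic cyanate or thiocyanate to an isocyanate or isothiocyanate.

Both members carry the same working chain of atoms, and the labels run alike in each. On the left-hand side of either reaction stands an allylic cyanate: C1 is a methylene carrying O5, O5 is joined to C6, C6 is tied to N8 by a triple bond, and C1 is bonded to C4, which has a double bond to C7. On the right-hand side stands an allylic isocyanate: C7 carries the chain N8, C6, O5, and C4 and C1 make up a vinyl end. The right-hand side has a new bond, N8-C7, and O5-C1 is lost. C1-C4 rises to a double bond and C4-C7 drops to a single bond. C6-O5 rises to a double bond, and N8-C6 goes from a triple to a double bond. The one group that differs is the group on C7: the 4-chlorophenyl member has a 4-chlorophenyl ring there, the cyclopentyl member a saturated ring of five carbons. On each side this group sits on an atom whose bonds change: on the left-hand side on C7 of the C4-C7 double bond, on the right-hand side on C7 bearing N8.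

The same structures, those optimised at B3LYP-D3(BJ)/def2-SVP, are used at both levels; neither the kind of energy nor the medium changes: each number is an electronic reaction energy in the gas phase; either member's reaction energy is a difference between the reactant and the product, each at its lowest located minimum: right-hand side less left-hand side; reaction energies are ranked with their signs, the more negative being the lower, and not ranked at 1.0 kcal/mol or less apart.

At B3LYP-D3(BJ)/def2-SVP the reaction energy of the 4-chlorophenyl member is -27.6 kcal/mol and that of the cyclopentyl member -30.2 kcal/mol: a difference of 2.6 kcal/mol, and the cyclopentyl member lies lower.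

For the reaction energy at B3LYP-D3(BJ)/def2-TZVP the calculation returns -25.8 kcal/mol for the 4-chlorophenyl member and -27.9 kcal/mol for the cyclopentyl member, so that the cyclopentyl member lies 2.1 kcal/mol lower.

Subtracting the 4-chlorophenyl member's reaction energy from the cyclopentyl member's gives the energy of a formal exchange: the cyclopentyl member's reaction forwards, the 4-chlorophenyl member's backwards.

From B3LYP-D3(BJ)/def2-SVP to B3LYP-D3(BJ)/def2-TZVP, +1.8 kcal/mol is the shift of the 4-chlorophenyl member's reaction energy and +2.3 kcal/mol that of the cyclopentyl member's; the difference was -2.6 kcal/mol and becomes -2.1 kcal/mol: a change of 0.5 kcal/mol.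

Within the class (212 counted pairs from 155 reactions), 0.4 kcal/mol is the median size of a difference's change, 2.3 kcal/mol that of a reaction energy's shift; in eight pairs out of ten the change is 0.8 kcal/mol or less; of 153 pairs with a lower member at B3LYP-D3(BJ)/def2-SVP, that member is still the lower at B3LYP-D3(BJ)/def2-TZVP in 146, the other one in none, and the call is too close in 7; the pairs counted for the class include this pair.

For a pair of the class that was not counted, estimate the difference at B3LYP-D3(BJ)/def2-TZVP by the one at B3LYP-D3(BJ)/def2-SVP; eight times out of ten the two lie within 0.8 kcal/mol; in 146 of the 153 ranked pairs the lower member stays the same; one reaction energy alone shifts by 2.3 kcal/mol in the median, at least double the 0.4 kcal/mol of a difference; agreement between the two settings is counted; the accuracy of either level is a separate matter.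

In this pair the difference changes by 0.5 kcal/mol, within the rule's 0.8 kcal/mol; and the cyclopentyl member keeps the lower reaction energy from B3LYP-D3(BJ)/def2-SVP to B3LYP-D3(BJ)/def2-TZVP.

How often such an estimate holds was counted on some computed cases of the class; for further cases it may hold less often.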